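Question: which bonds change, between which labelled atoms, in `O=c1o[cH:2][cH:9][cH:8][c:4]1F.C1CC1[C:3]#[CH:1]>>O=C1O[C@@H:2]2[CH:9]=[CH:8][C@@:4]1(F)[CH:1]=[C:3]2C1CC1`, and what does each reacting atom carry in the product?

In the pyrone `O=c1o[cH:2][cH:9][cH:8][c:4]1F` the six-membered ring consists of a ring oxygen, a carbonyl carbon and four carbons, labelled C2, C9, C8 and C4 in that order from the oxygen. Fluorine stands on C4, and C4 is bonded to the carbonyl carbon. C2 carries one hydrogen and is bonded to the ring oxygen. C8 and C9 each carry one hydrogen. The partner `[CH:1]#[C:3]C1CC1` is a terminal alkyne: C1 carries one hydrogen, and C3 carries a cyclopropyl group.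

As drawn, from left to right, this step is a Diels-Alder reaction of a 2-pyrone with an alkyne.

The four-carbon unit of the pyrone runs from C4 to C2. In the alternating drawing of the ring its double bonds are C4-C8 and C9-C2, and C8-C9 is the single bond joining them. The alkyne contributes its two carbons, C1 and C3. Two new bonds form: C4-C1 joins the fluorine-bearing carbon to the terminal alkyne carbon, and C2-C3 joins the carbon beside the ring oxygen to the alkyne carbon with the cyclopropyl group. C4-C8 drops to a single bond, and C9-C2 drops to a single bond. C8-C9 rises to a double bond. C1-C3 drops from a triple to a double bond.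

The product `O=C1O[C@@H:2]2[CH:9]=[CH:8][C@@:4]1(F)[CH:1]=[C:3]2C1CC1` is bicyclic, with a new six-membered carbocycle running through C4, C1, C3, C2, C9 and C8. The ester group now bridges C2 and C4. C4 bears fluorine, the carbonyl carbon, C8 and C1; C2 bears hydrogen, the ring oxygen, C9 and C3.

B3LYP-D3(BJ)/def2-SVP, gas phase, for energies, geometries and harmonic frequencies alike; in this class two molecules meet at the saddle point, and both barriers count from the separated molecules.

Vibrations keep half a quantum each even at absolute zero: the zero-point energy; its change on the way to the saddle point goes into the barrier.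

In electronic energy 17.4 kcal/mol, with zero-point energy 18.1 kcal/mol: this reaction's correction comes to +0.7 kcal/mol.

Over 157 counted reactions of the class: a median of +0.7 kcal/mol, +0.5 kcal/mol to +1.0 kcal/mol for four in five.

Adding 0.7 kcal/mol to the electronic barrier of each of these reactions gave the one with zero-point energy to within 0.3 kcal/mol in at least four cases in five: the margin to keep.

For this reaction the sum is 18.1 kcal/mol, the computed barrier 18.1 kcal/mol: a gap of 0.0 kcal/mol, inside the margin.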